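Let us begin with the bonds we must make and break in `C=C/[CH:8]=[C:6](c1cccc(Cl)c1)\[CH:5]=[CH:9]/[CH3:2]>>C=C[CH2:8]/[C:6](c1cccc(Cl)c1)=[CH:5]\[CH:9]=[CH2:2]`. H2-C8 has to form and H2-C2 has to break, and H2 is the only atom that changes its partner. C2 is the methyl carbon at the end of the chain, attached to C9. Reading along the chain, C9 is double-bonded to C5, C5 is joined to C6, and C6 is double-bonded to C8. C6 also carries the chlorophenyl ring, and C8 carries a vinyl group. In the drawn product, C2-C9 rises to a double bond and C5-C6 rises to a double bond. C9-C5 drops to a single bond, and C6-C8 drops to a single bond.

The step drawn here, read from left to right, is a [1,5]-sigmatropic hydrogen shift.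

We have one set of structures to work with. The saddle point and the minima on both sides were optimised at B3LYP-D3(BJ)/def2-SVP in gas phase, and every other level is a single point on those geometries. So what do we want to ask? How high is the barrier at each level, and how far apart do the levels put it? What does the reaction energy come to at each of them?

Energies are given in electronic energy at B3LYP-D3(BJ)/def2-SVP in the gas phase, unless something else is named, and a barrier is counted from the reactant at its lowest located minimum. Our starting value is a barrier of 37.7 kcal/mol in electronic energy above the reactant at its lowest located minimum at B3LYP-D3(BJ)/def2-SVP in the gas phase.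

Now the single points, beginning with the two levels that leave out the dispersion term. The calculation has a barrier of 40.3 kcal/mol in electronic energy above the reactant at its lowest located minimum at B3LYP/6-31G(d)//B3LYP-D3(BJ)/def2-SVP in the gas phase. Its partner level comes to a barrier of 38.9 kcal/mol in electronic energy above the reactant at its lowest located minimum at B3LYP/def2-SVP//B3LYP-D3(BJ)/def2-SVP in the gas phase. The dispersion term returns in the next one, and there we find a barrier of 39.1 kcal/mol in electronic energy above the reactant at its lowest located minimum at B3LYP-D3(BJ)/def2-TZVP//B3LYP-D3(BJ)/def2-SVP in the gas phase. Two levels remain. One of them yields a barrier of 40.9 kcal/mol in electronic energy above the reactant at its lowest located minimum at M06-2X/def2-TZVP//B3LYP-D3(BJ)/def2-SVP in the gas phase. The other yields a barrier of 40.4 kcal/mol in electronic energy above the reactant at its lowest located minimum at ωB97X-D/6-311+G(d,p)//B3LYP-D3(BJ)/def2-SVP in the gas phase.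

Now we turn to the two sides of the step, in the same order of levels. We begin with a reaction energy in electronic energy between the separate, relaxed molecules of the two sides at B3LYP-D3(BJ)/def2-SVP in the gas phase that comes to 5.8 kcal/mol. Next stands a reaction energy in electronic energy between the separate, relaxed molecules of the two sides at B3LYP/6-31G(d)//B3LYP-D3(BJ)/def2-SVP in the gas phase that comes to 5.7 kcal/mol. We write beside it a reaction energy in electronic energy between the separate, relaxed molecules of the two sides at B3LYP/def2-SVP//B3LYP-D3(BJ)/def2-SVP in the gas phase that comes to 5.0 kcal/mol. Then comes a reaction energy in electronic energy between the separate, relaxed molecules of the two sides at B3LYP-D3(BJ)/def2-TZVP//B3LYP-D3(BJ)/def2-SVP in the gas phase that comes to 5.3 kcal/mol. The board also takes a reaction energy in electronic energy between the separate, relaxed molecules of the two sides at M06-2X/def2-TZVP//B3LYP-D3(BJ)/def2-SVP in the gas phase that comes to 4.9 kcal/mol. Our final entry here is a reaction energy in electronic energy between the separate, relaxed molecules of the two sides at ωB97X-D/6-311+G(d,p)//B3LYP-D3(BJ)/def2-SVP in the gas phase that comes to 4.9 kcal/mol.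

How large is each difference in the barrier, counted against the level of the geometry? We take the levels in turn. To begin with, going from B3LYP-D3(BJ)/def2-SVP to B3LYP/6-31G(d)//B3LYP-D3(BJ)/def2-SVP, in electronic energy in the gas phase, raises the barrier, counted from the reactant at its lowest located minimum, by 2.6 kcal/mol. As for the dispersion term, at B3LYP-D3(BJ)/def2-SVP, in electronic energy, the D3(BJ) dispersion term lowers the barrier, counted from the reactant at its lowest located minimum, by 1.2 kcal/mol. Next in line, going from B3LYP-D3(BJ)/def2-SVP to B3LYP-D3(BJ)/def2-TZVP//B3LYP-D3(BJ)/def2-SVP, in electronic energy in the gas phase, raises the barrier, counted from the reactant at its lowest located minimum, by 1.4 kcal/mol. For the remaining two, going from B3LYP-D3(BJ)/def2-SVP to M06-2X/def2-TZVP//B3LYP-D3(BJ)/def2-SVP, in electronic energy in the gas phase, raises the barrier, counted from the reactant at its lowest located minimum, by 3.2 kcal/mol. And finally, going from B3LYP-D3(BJ)/def2-SVP to ωB97X-D/6-311+G(d,p)//B3LYP-D3(BJ)/def2-SVP, in electronic energy in the gas phase, raises the barrier, counted from the reactant at its lowest located minimum, by 2.7 kcal/mol.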